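The bonds to be made and broken are read from `COCO[C:2](=[O:6])[N:5](C)[Si:3](C)(C)C>>COCO/[C:2]([O:6][Si:3](C)(C)C)=[N:5]\C`: Si3-O6 forms and Si3-N5 breaks. The step drawn here, read from left to right, is a 1,3-shift of a silyl group from nitrogen to oxygen. In the reactant the trimethylsilyl group stands on N5, which also bears a methyl group and C2; C2 carries O6 as a carbonyl oxygen, along with the methoxymethoxy group. In the product the trimethylsilyl group stands on O6, and N5 keeps its methyl group. As drawn, N5-C2 rises to a double bond and C2-O6 drops to a single bond. The saddle point and the minima on both sides were optimised at B3LYP-D3(BJ)/def2-SVP in the gas phase; every other level named below is a single point on those geometries. Three questions stand open. How high is the barrier to this shift? What is the reaction energy? How far do these numbers differ from level to level?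

Barriers are counted from the reactant at its lowest located minimum; unless something else is named they are given in electronic energy, in the gas phase, at B3LYP-D3(BJ)/def2-SVP. The geometry's own level opens the series with a barrier in electronic energy above the reactant at its lowest located minimum at B3LYP-D3(BJ)/def2-SVP in the gas phase that comes to 23.7 kcal/mol. The step at this point of the series has a reaction energy in electronic energy between the separate, relaxed molecules of the two sides at B3LYP-D3(BJ)/def2-SVP in the gas phase that comes to 10.6 kcal/mol. With the dispersion term taken out, the calculation yields a barrier in electronic energy above the reactant at its lowest located minimum at B3LYP/def2-SVP//B3LYP-D3(BJ)/def2-SVP in the gas phase that comes to 23.2 kcal/mol. Beside it stands a reaction energy in electronic energy between the separate, relaxed molecules of the two sides at B3LYP/def2-SVP//B3LYP-D3(BJ)/def2-SVP in the gas phase that comes to 9.5 kcal/mol. At B3LYP-D3(BJ)/def2-SVP, in electronic energy, the D3(BJ) dispersion term moves the barrier, counted from the reactant at its lowest located minimum, by 0.5 kcal/mol, which counts as about the same.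

The basis set is the next thing to change. The triple-zeta basis yields a barrier in electronic energy above the reactant at its lowest located minimum at B3LYP-D3(BJ)/def2-TZVP//B3LYP-D3(BJ)/def2-SVP in the gas phase that comes to 23.3 kcal/mol. Its companion is a reaction energy in electronic energy between the separate, relaxed molecules of the two sides at B3LYP-D3(BJ)/def2-TZVP//B3LYP-D3(BJ)/def2-SVP in the gas phase that comes to 9.4 kcal/mol. In electronic energy in the gas phase, the change from B3LYP-D3(BJ)/def2-SVP to B3LYP-D3(BJ)/def2-TZVP//B3LYP-D3(BJ)/def2-SVP moves the barrier, counted from the reactant at its lowest located minimum, by 0.4 kcal/mol, which counts as about the same.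

A second functional enters with two basis sets. The first of these pairings yields a barrier in electronic energy above the reactant at its lowest located minimum at M06-2X/6-311+G(d,p)//B3LYP-D3(BJ)/def2-SVP in the gas phase that comes to 25.0 kcal/mol. Its companion is a reaction energy in electronic energy between the separate, relaxed molecules of the two sides at M06-2X/6-311+G(d,p)//B3LYP-D3(BJ)/def2-SVP in the gas phase that comes to 11.1 kcal/mol. In electronic energy in the gas phase, the change from B3LYP-D3(BJ)/def2-SVP to M06-2X/6-311+G(d,p)//B3LYP-D3(BJ)/def2-SVP raises the barrier, counted from the reactant at its lowest located minimum, by 1.3 kcal/mol. The second pairing yields a barrier in electronic energy above the reactant at its lowest located minimum at M06-2X/def2-TZVP//B3LYP-D3(BJ)/def2-SVP in the gas phase that comes to 23.0 kcal/mol. Beside it stands a reaction energy in electronic energy between the separate, relaxed molecules of the two sides at M06-2X/def2-TZVP//B3LYP-D3(BJ)/def2-SVP in the gas phase that comes to 8.9 kcal/mol. In electronic energy in the gas phase, the change from B3LYP-D3(BJ)/def2-SVP to M06-2X/def2-TZVP//B3LYP-D3(BJ)/def2-SVP moves the barrier, counted from the reactant at its lowest located minimum, by 0.7 kcal/mol, which counts as about the same.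

A third functional ends the series, with a barrier in electronic energy above the reactant at its lowest located minimum at PBE0-D3(BJ)/def2-TZVP//B3LYP-D3(BJ)/def2-SVP in the gas phase that comes to 21.5 kcal/mol. The same pair of minima gives a reaction energy in electronic energy between the separate, relaxed molecules of the two sides at PBE0-D3(BJ)/def2-TZVP//B3LYP-D3(BJ)/def2-SVP in the gas phase that comes to 10.4 kcal/mol. In electronic energy in the gas phase, the change from B3LYP-D3(BJ)/def2-SVP to PBE0-D3(BJ)/def2-TZVP//B3LYP-D3(BJ)/def2-SVP lowers the barrier, counted from the reactant at its lowest located minimum, by 2.2 kcal/mol.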